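How high is the barrier for the step `c12ncn(Cc3cc(cc(c3)OC)OC)c1n[c:9](nc2Cl)[Cl:5].[n-:8]1cccc1>>c1[n:8](-[c:9]2nc(c3ncn(c3n2)Cc2cc(OC)cc(OC)c2)Cl)ccc1.[Cl-:5]`, and how close can a forecast from the structures alone come?

Good question; let us begin with what the forecaster could see. It could see the structures as drawn, the two bonds that change, the level, the medium and what was asked, and it could see no number of the calculation. On the drawing, C9 of the substrate is bonded to Cl5 and to two ring nitrogens. N8 is the negatively charged atom of the five-membered ring of the pyrrolide. A new bond C9-N8 forms, and C9-Cl5 breaks. The substrate's other chlorine stands on a different carbon and remains in the product. What happens here is an attack of an anionic nucleophile at an aromatic carbon that bears a halogen.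

The forecaster reasoned that the two nitrogens beside C9 make that carbon electron-poor. It thought chloride a good leaving group. It judged the pyrrolide a weak nucleophile, and it reasoned that its charge is shared around the ring. The attack should therefore need a good deal of bond formation before chloride leaves. The forecaster pictured a transition state in which C9-N8 has come close and C9-Cl5 has stretched. It argued that the two partners bind each other strongly and that part of this binding must be given up at the saddle point. The forecaster concluded with one figure for the barrier and one length for each of the two bonds.

Now to the calculation. Both geometries and energies stem from OrbMol v2, which is a neural network potential. Gas-phase electronic energy is meant, counted from the two partners' complex, unless noted.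

The calculation puts this step at a barrier of 17.7 kcal/mol. The blind guess of 15.0 kcal/mol for the barrier ended up 2.7 kcal/mol too low. Across the whole step there is a -37.7 kcal/mol reaction energy from one end of the path to the other, the products lying together as one complex. The barrier comes from one initial conformer.

Next come the two bonds at the transition state. Bond orders (Wiberg) and charges are those of GFN2-xTB. Beginning with the new bond, the optimised structures show C9-N8 of length 1.41 Å at the product end and C9-N8 measuring 2.18 Å in the transition state. The forecast of 1.90 Å for C9-N8 lay 0.28 Å too short. For how far the two bonds have changed at that saddle point, the calculation shows a bond order of 0.30 for C9-N8 and a bond order of 0.94 for C9-Cl5. That leaves the carbon-chlorine bond, with C9-Cl5 measuring 1.75 Å in the path's first minimum and C9-Cl5 measuring 1.75 Å at the saddle point. The guess of 2.10 Å for C9-Cl5 came out 0.35 Å too long. The potential approximates ωB97M-V with def2-TZVPD. The energy of the saddle point was lowered by three tenths of a kcal/mol, a shift fitted to DFT on like steps.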